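How high is the barrier of this step, and how far does that number differ from one level of theory to another?

Two bonds have to be made in `c1csc([C:6]#[N+:1][O-:3])c1.COC(=O)[C:4](Br)=[CH2:9]>>COC(=O)[C@@:4]1(Br)[O:3][N:1]=[C:6](c2cccs2)[CH2:9]1`: C6-C9 and O3-C4. In the same step, C9-C4 drops to a single bond and C6-N1 drops to a double bond. As drawn, from left to right, this step is a 1,3-dipolar cycloaddition of a nitrile oxide to an alkene.

Read the two partners off the drawing. One molecule has C6, N1 and O3 in a row, with a thiophene ring on C6, a formal positive charge on N1 and a formal negative charge on O3. The other has the double bond between C4 and C9; C4 bears the bromine and the ester group, and C9 is a methylene end. C6 joins C9 and O3 joins C4, so a five-membered ring closes in the product. At the saddle point, the reacting atoms form a ring of five atoms.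

That saddle point and the minima on both sides were optimised at B3LYP-D3(BJ)/def2-SVP. The levels PBE0-D3(BJ)/def2-TZVP and ωB97M-V/def2-TZVP are single points on those structures. Two questions are open. What does going to each of these levels do to the barrier? And what barrier stands at each level?

Unless the sentence names something else, read every energy as electronic energy at B3LYP-D3(BJ)/def2-SVP in the gas phase and every barrier as measured from the separated molecules.

Take the shifts first, one level after the other. In the calculation, going from B3LYP-D3(BJ)/def2-SVP to PBE0-D3(BJ)/def2-TZVP//B3LYP-D3(BJ)/def2-SVP, in electronic energy in the gas phase, raises the barrier, counted from the separated molecules, by 2.2 kcal/mol. For the other single point, going from B3LYP-D3(BJ)/def2-SVP to ωB97M-V/def2-TZVP//B3LYP-D3(BJ)/def2-SVP, in electronic energy in the gas phase, raises the barrier, counted from the separated molecules, by 4.9 kcal/mol.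

Now the barriers themselves, in the same order of levels. For this saddle point, the calculation finds that, keeping the structures of the saddle point and of the minima on both sides as B3LYP-D3(BJ)/def2-SVP gave them, the barrier in electronic energy above the separated molecules in the gas phase is 6.0 kcal/mol at B3LYP-D3(BJ)/def2-SVP, 8.2 kcal/mol at PBE0-D3(BJ)/def2-TZVP and 10.9 kcal/mol at ωB97M-V/def2-TZVP.

The reaction energies come in that order too. For the whole step, the calculation puts down a -44.1 kcal/mol reaction energy at B3LYP-D3(BJ)/def2-SVP in the gas phase, in electronic energy, between the separate, relaxed molecules of the two sides. The first single point has a -48.4 kcal/mol reaction energy at PBE0-D3(BJ)/def2-TZVP//B3LYP-D3(BJ)/def2-SVP in the gas phase, in electronic energy, between the separate, relaxed molecules of the two sides. The other single point has a -51.7 kcal/mol reaction energy at ωB97M-V/def2-TZVP//B3LYP-D3(BJ)/def2-SVP in the gas phase, in electronic energy, between the separate, relaxed molecules of the two sides.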